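The forecaster could see the drawn structures, the bonds that change, the level and the medium, and it could see no number from any calculation. The step on the page is `c1ccc([N-:7][N+:3]#[CH:1])cc1.CS[C:8]#[CH:2]>>CS[c:8]1[cH:1][n:3][n:7](-c2ccccc2)[cH:2]1`. As drawn, from left to right, this step is a 1,3-dipolar cycloaddition of a nitrile imine to an alkyne. Partner A is `[CH:1]#[N+:3][N-:7]c1ccccc1`, which bears C1, N3 and N7, and partner B is `[CH:2]#[C:8]SC`, which bears C2 and C8. Partner A carries a phenyl ring on N7, while C1 at the other end of the chain bears a single hydrogen and N3 sits between them. Partner B is a terminal alkyne, with a methylthio group on C8 and a hydrogen on C2. Two bonds form, C1-C8 and N7-C2, and the drawn product is a ring of five atoms: C1, N3, N7, C2 and C8. The phenyl ring stays on N7 and the methylthio group stays on C8.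

The forecaster reasoned that C1 was the main nucleophilic end of partner A. It expected the methylthio group to act as a pi donor and to make C8 the natural partner of C1. It judged the phenyl-bearing N7 to be the less nucleophilic end. It guessed one distance for each forming bond at the saddle point, with C1-C8 the shorter and N7-C2 the longer. The forecaster pictured the alkyne as still almost straight and the dipole as still close to linear at that point. It concluded that the transition state would lie early on the path. The forecaster reasoned that bringing two molecules together would add an entropic penalty to the electronic barrier. It expected the donor sulfur group to keep the free energy barrier beneath that of an unactivated alkyne. It guessed one figure for that barrier, counted from the separated molecules.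

The calculation locates a saddle point with a single imaginary frequency of 364i cm-1, and the path runs in one stage. At that point the optimised structure has C1-C8 measuring 2.34 Å at the transition state. The forecast of 2.25 Å for C1-C8 proved 0.09 Å too short, which counts as a hit. The other new contact comes in with N7-C2 measuring 2.41 Å. On the nitrogen end, the forecast of 2.40 Å for N7-C2 proved 0.01 Å too short, which counts as a hit. The finished product has C1-C8 measuring 1.43 Å at the product end of the path and N7-C2 measuring 1.37 Å.

On the strength of these contacts, the charges are IAO charges and the bond orders are of Wiberg's kind, in the IAO basis, at B3LYP-D3(BJ)/def2-SVP. The two new bonds stand with C1-C8 with a bond order of 0.22 at the transition state and N7-C2 with a bond order of 0.19. Among the bonds already present in the partners, the structure has N3-N7 with a bond order of 1.43, C1-N3 with a bond order of 2.15 and C8-C2 with a bond order of 2.56. C1-C8 stands at 17% of its change in bond order, and N7-C2 stands at 16% of its change in bond order. On average the two forming bonds stand at 16% of their change in bond order, with a synchronicity of 0.95 at the transition state. The blind forecast that the transition state would be early holds: the transition state is early. At the transition state, C1-C8 and N7-C2 are about equally far along. As for the motion over the saddle point, C1-C8 makes up 77% of the stretching of the two forming bonds in the imaginary mode, and N7-C2 makes up 23% of the stretching of the two forming bonds in the imaginary mode. As for charge moving between the partners, partner A has given up 0.05 e of charge at the transition state, and partner B has taken up 0.05 e of charge at the transition state.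

The energy side comes next. Unless the sentence names something else, read every energy as free energy (low modes after Grimme, 1 atm) at ωB97M-V/def2-TZVP on geometries from B3LYP-D3(BJ)/def2-SVP in the gas phase and every barrier as measured from the separated molecules. Partner A comes with the HOMO of partner A at -5.9 eV at B3LYP-D3(BJ)/def2-SVP and the LUMO of partner A at -1.5 eV at B3LYP-D3(BJ)/def2-SVP. Partner B comes with the HOMO of partner B at -6.2 eV at B3LYP-D3(BJ)/def2-SVP and the LUMO of partner B at -0.1 eV at B3LYP-D3(BJ)/def2-SVP. The gap from the HOMO of partner A to the LUMO of partner B at B3LYP-D3(BJ)/def2-SVP, 5.8 eV, is larger than the gap from the HOMO of partner B to the LUMO of partner A at B3LYP-D3(BJ)/def2-SVP, 4.7 eV. Next comes the cost of reshaping each partner. The electronic distortion energy of partner B at B3LYP-D3(BJ)/def2-SVP in the gas phase, 5.0 kcal/mol, is smaller than that of partner A, 9.6 kcal/mol. Set against that stands an electronic interaction energy of -10.6 kcal/mol between the two distorted partners at the transition state at B3LYP-D3(BJ)/def2-SVP in the gas phase. The 9.6 kcal/mol of electronic energy to distort partner A, the 5.0 kcal/mol of electronic energy to distort partner B and the electronic interaction energy of -10.6 kcal/mol between them add up to the barrier of 4.0 kcal/mol in electronic energy above the separated molecules at B3LYP-D3(BJ)/def2-SVP in the gas phase.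

The surroundings get a check as well. The barrier, counted from the separated molecules, rises by 1.6 kcal/mol on the way from the gas phase into a conductor-like polarizable continuum model of acetonitrile, at B3LYP-D3(BJ)/def2-SVP, in electronic energy. With the other model of the same medium, the barrier, counted from the separated molecules, moves by 0.5 kcal/mol on the way from the gas phase into the SMD (solvation model based on density) continuum model of acetonitrile, at B3LYP-D3(BJ)/def2-SVP, in electronic energy: the two values count as about the same. Over the whole step the calculation arrives at a reaction energy of -88.2 kcal/mol between the separate, relaxed molecules of the two sides, in free energy (low modes after Grimme, 1 atm) at ωB97M-V/def2-TZVP//B3LYP-D3(BJ)/def2-SVP in the gas phase.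

The question left is the height of the climb in free energy. On the geometries optimised at B3LYP-D3(BJ)/def2-SVP, the saddle point's and those of the minima on both sides, the barrier in free energy (low modes after Grimme, 1 atm) above the separated molecules in the gas phase comes to 17.5 kcal/mol at B3LYP-D3(BJ)/def2-SVP, 18.5 kcal/mol at PBE0-D3(BJ)/def2-TZVP, 21.0 kcal/mol at ωB97X-D/6-311+G(d,p), 20.4 kcal/mol at ωB97X-D/def2-SVP and 20.5 kcal/mol at ωB97M-V/def2-TZVP. The blind forecast of 22.0 kcal/mol for the barrier in free energy (low modes after Grimme, 1 atm) above the separated molecules at ωB97M-V/def2-TZVP//B3LYP-D3(BJ)/def2-SVP in the gas phase proved 1.5 kcal/mol too high, which counts as a hit.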